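`CO[c:1]1[cH:8][cH:6]o[cH:9]1.C1CC1[CH:4]=[O:5]>>CO[C:1]1=[CH:8][C@H:6]2O[C@@H:9]1[C@H:4](C1CC1)[O:5]2`

`CO[c:1]1[cH:8][cH:6]o[cH:9]1.C[CH:4]=[O:5]>>CO[C:1]1=[CH:8][C@@H:6]2O[C@H:9]1[C@@H:4](C)[O:5]2`

As drawn, from left to right, either reaction is a hetero-Diels-Alder reaction of a diene with a heterodienophile.

Both the cyclopropyl member and the methyl member start from the same diene, a furan that carries a methoxy group on C1. Its five-membered ring runs from C1 through C8 and C6 to the ring oxygen, then through C9 back to C1, so C6 and C9 are the two carbons bonded to that oxygen. The heterodienophile in each member is an aldehyde with the carbon-oxygen double bond C4-O5. Two bonds form in the same step: C9-C4 and C6-O5. No bond breaks as drawn. C4-O5 drops to a single bond, C9-C1 drops to a single bond, C8-C6 drops to a single bond, and C1-C8 rises to a double bond. The one group that is changed sits on C4, an atom of the new bond C9-C4: a cyclopropyl group in the cyclopropyl member and a methyl group in the methyl member. Each product is a bicycle with C6 and C9 as bridgeheads. Three bridges link them: the furan's oxygen, the pair C8 and C1 with the methoxy group on C1, and the pair O5 and C4.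

The numbers compared are electronic energies in the gas phase; the two barriers have the same kind of zero: the separated molecules; at 1.0 kcal/mol or less a gap counts as too close to call; one set of geometries, from B3LYP-D3(BJ)/def2-SVP, serves both levels.

The cyclopropyl member comes to a barrier of 22.0 kcal/mol at B3LYP-D3(BJ)/def2-SVP, the methyl member to one of 19.4 kcal/mol: the methyl member has the lower barrier, by 2.6 kcal/mol.

At ωB97M-V/def2-TZVP one finds a barrier of 22.7 kcal/mol for the cyclopropyl member and of 20.9 kcal/mol for the methyl member: the two lie 1.8 kcal/mol apart, and the methyl member has the lower barrier.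

The change from B3LYP-D3(BJ)/def2-SVP to ωB97M-V/def2-TZVP moves the cyclopropyl member's barrier by +0.7 kcal/mol and the methyl member's by +1.5 kcal/mol: the gap (the methyl member's barrier less the cyclopropyl member's) goes from -2.6 kcal/mol to -1.8 kcal/mol and so moves by 0.8 kcal/mol.

For the 509 pairs counted in this class, which 516 reactions make up, a barrier's move has a median size of 5.1 kcal/mol, a gap's move one of 0.5 kcal/mol, and eight of ten gaps move by no more than 0.9 kcal/mol; the order that is called at B3LYP-D3(BJ)/def2-SVP, in 357 pairs, stands at ωB97M-V/def2-TZVP in 331, is turned round in 1 and is too close to call in 25; this pair is one of those counted.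

Should a further pair of this class come up, what the gap is at B3LYP-D3(BJ)/def2-SVP serves as the estimate at ωB97M-V/def2-TZVP, and eight of ten stay within 0.9 kcal/mol of that; a barrier by itself moves by 5.1 kcal/mol in the median, at least twice as far as a gap (0.5 kcal/mol); these numbers leave aside how near either level comes to the truth.

Worked on this pair: a move of 0.8 kcal/mol, within the allowance of 0.9 kcal/mol; the methyl member has the lower barrier at B3LYP-D3(BJ)/def2-SVP and at ωB97M-V/def2-TZVP alike: the order holds.

How often such an estimate holds was counted on some computed cases of the class; for further cases it may hold less often.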